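`COC(=O)[N-:8][N+:1](C)=[CH2:6].CO[CH:4]=[CH2:3]`

Which bonds have to be made, and which have to give up a bond order, among N8, N1, C6, C4 and C3 in `COC(=O)[N-:8][N+:1](C)=[CH2:6].CO[CH:4]=[CH2:3]>>COC(=O)[N:8]1[N:1](C)[CH2:6][C@@H:4](OC)[CH2:3]1`?

As drawn, from left to right, this step is a 1,3-dipolar cycloaddition of an azomethine imine to an alkene.

What are the two molecules on the left? `[CH2:6]=[N+:1](C)[N-:8]C(=O)OC` is the dipole, a chain of three atoms, C6, N1 and N8, with a formal plus charge on N1 and a formal minus charge on N8. `[CH2:3]=[CH:4]OC` is the alkene, an enol ether, whose double bond runs between C4 and C3.

Which new bonds stand on the right? C6-C4 forms, between the methylene end of the dipole and the substituted carbon of the alkene. N8-C3 forms, between the negatively charged nitrogen and the methylene end of the alkene.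

What becomes of the two double bonds? C6-N1 drops to a single bond, and C4-C3 drops to a single bond. Every pair of atoms bonded on the left is still bonded on the right.

What is the molecule on the right? `COC(=O)N1C[C@H](OC)CN1C` is a neutral five-membered ring with its two nitrogens adjacent.

What sits at the reacting atoms? N8 carries the methoxycarbonyl group, N1 a methyl group and C4 the methoxy group. C4 is a stereocentre in the ring, drawn with one configuration.

Geometries, harmonic frequencies and energies are all computed at B3LYP-D3(BJ)/def2-SVP in the gas phase; in this class two molecules become one; the two reaction energies told here are taken between the separate, relaxed molecules of the two sides, as the product side's energy less the reactant side's; each species counts as an ideal gas at 1 atm, 298.15 K. This step's reaction energy is -46.3 kcal/mol in electronic energy and -28.9 kcal/mol in free energy: a correction of +17.4 kcal/mol. +14.1 kcal/mol is the entropy term by itself: two freely moving molecules have become one, which trades translation and rotation for vibration; the remaining +3.3 kcal/mol of the correction comes from zero-point energy and thermal enthalpy.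

Taking every class together, over 22,021 computed steps in which two molecules become one, none larger than 28 non-hydrogen atoms, the correction has a median of +18.1 kcal/mol, and four in five lie between +16.1 kcal/mol and +19.7 kcal/mol; for a similar step of a class not counted here: add 18.1 kcal/mol to its electronic reaction energy; margin 2.0 kcal/mol. That margin comes from the classes counted, most of them cycloadditions, and does not hold for every class: many steps that join two molecules add only about 15 kcal/mol. +18.7 kcal/mol is the median correction of 238 counted steps of this one class; four in five of them lie from +17.7 kcal/mol to +19.7 kcal/mol; the step told here stands under that range. The reaction energy in free energy of a further step of this class is estimated by its electronic reaction energy plus 18.7 kcal/mol, the margin being 1.0 kcal/mol, that range's farthest reach from its median; the two margins come from how far the corrections scatter; the error of the level itself is in neither.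

The coarser rule, worked on this step, gives -28.2 kcal/mol where the calculation has -28.9 kcal/mol: 0.7 kcal/mol apart, inside the coarser rule's margin of 2.0 kcal/mol. By the class's median, -46.3 kcal/mol plus 18.7 kcal/mol, the estimate for this step is -27.6 kcal/mol: a gap of 1.3 kcal/mol to the computed -28.9 kcal/mol, outside the class's margin of 1.0 kcal/mol; the nearer estimate is the coarser one.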